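Take this drawing the way the forecaster took it, with nothing beside it: `C=C/[CH:4]=[N+:1](/C)[CH2-:9].c1coc(C[C:6]#[CH:3])n1>>C=C[C@@H:4]1[N:1](C)[CH2:9][C:6](Cc2ncco2)=[CH:3]1`. The forecaster thought at once of the ylide on the left and judged it to lie high in energy; it reasoned that the addition should be fast and strongly exothermic.

As drawn, from left to right, this step is a 1,3-dipolar cycloaddition of an azomethine ylide to an alkyne. Partner A is `C=C/[CH:4]=[N+:1](\[CH2-:9])C`, which bears N1, C4 and C9, and partner B is `[CH:3]#[C:6]Cc1ncco1`, which bears C3 and C6.

What can you read off the drawing? Partner A has a vinyl group on C4 and a methyl group on N1, and C9 is a bare methylene end. N1 carries the formal positive charge and C9 the formal negative one. Partner B is a terminal alkyne: C3 bears a hydrogen, and C6 bears a methylene group that leads to the oxazole ring. Two bonds form, C4-C3 and C9-C6. The triple bond C3-C6 drops to a double bond, and C4-N1, drawn double, drops to a single bond. The product ring holds five atoms: N1, C9, C6, C3 and C4.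

Now back to the forecaster. How high should the barrier be? The forecaster argued that the saturated spacer would neither activate nor conjugate with the triple bond, so partner B should behave as a plain terminal alkyne. The forecaster reasoned that the vinyl group on C4 would delocalize some ylide charge, and that this should raise the barrier a little relative to a bare ylide.

What of the transition state? The forecaster concluded that the reactive ylide and the exothermic step should place it early, with both forming bonds still long. And the two lengths? The forecaster reasoned that C3 would be the more open and more electrophilic end of the alkyne, so C4-C3 should be the shorter bond, and C9-C6 should be the longer one.

Now we turn to the calculation. One convention for everything below: unless something else is named, barriers are counted from the separated molecules and given in electronic energy with zero-point energy, in the gas phase, at ωB97M-V/def2-TZVP//B3LYP-D3(BJ)/def2-SVP. The path has a single stage.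

What does the step as a whole release? For the two sides you get a reaction energy that comes to -79.2 kcal/mol between the separate, relaxed molecules of the two sides, in electronic energy with zero-point energy at ωB97M-V/def2-TZVP//B3LYP-D3(BJ)/def2-SVP in the gas phase.

And the pass on the way there? The calculation gives a barrier of 7.4 kcal/mol above the complex of the two partners, in electronic energy with zero-point energy at ωB97M-V/def2-TZVP//B3LYP-D3(BJ)/def2-SVP in the gas phase. Next comes a barrier of 1.1 kcal/mol above the separated molecules, in electronic energy with zero-point energy at ωB97M-V/def2-TZVP//B3LYP-D3(BJ)/def2-SVP in the gas phase. The blind forecast of 12.0 kcal/mol for the barrier in electronic energy with zero-point energy above the separated molecules at ωB97M-V/def2-TZVP//B3LYP-D3(BJ)/def2-SVP in the gas phase lies 10.9 kcal/mol over the calculated value.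

Turn to the geometry of the saddle point. The optimised structure has a C4-C3 distance of 2.51 Å at the transition state. The forecast of 2.28 Å for C4-C3 is 0.23 Å shorter than the calculated value. For the other new bond, the computed geometry has a C9-C6 distance of 2.35 Å. The forecast of 2.45 Å for C9-C6 is 0.10 Å longer than the calculated value and counts as a hit. But the guess that C4-C3 would be the shorter forming bond does not hold: it is the longer of the two.

Where do these bonds finish? The path closes with a C4-C3 distance of 1.51 Å at the product end of the path and a C9-C6 distance of 1.51 Å.

How far have the bonds come, then? A word on terms comes here: by bond order is meant the Wiberg bond order in the IAO basis, by charge the IAO charge, at B3LYP-D3(BJ)/def2-SVP. The two forming bonds stand at a bond order of 0.20 for C4-C3 at the transition state and a bond order of 0.25 for C9-C6. The bonds already present in the partners carry a bond order of 1.28 for C4-N1, a bond order of 2.60 for C3-C6 and a bond order of 1.33 for N1-C9.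

And the charge? Between the partners, partner A has given up 0.13 e of charge at the transition state, and partner B has taken up 0.13 e of charge at the transition state.

Back to the forming bonds: C4-C3 has covered 19% of the way to its product bond order at the transition state, and C9-C6 has covered 24% of the way to its product bond order. C9-C6 and C4-C3 are about equally far along at the transition state. The two forming bonds have made 22% of their change in bond order on average at the transition state. As for the position of the transition state, the blind forecast that the transition state would be early holds: the transition state is early.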